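`C[SiH:8](C)[O:2]/[CH:6]=[CH:9]\[CH:1]=[N:3]\c1ccncc1>>C[SiH:8](C)[N:3](c1ccncc1)/[CH:1]=[CH:9]\[CH:6]=[O:2]`

`C[SiH:8](C)[O:2]/[CH:6]=[CH:9]\[CH:1]=[N:3]\c1ccccc1>>C[SiH:8](C)[N:3](c1ccccc1)/[CH:1]=[CH:9]\[CH:6]=[O:2]`

One class holds both reactions shown: taken from left to right as drawn, either one is a 1,5-shift of a silyl group from oxygen to nitrogen.

The 4-pyridyl member and the phenyl member share one open chain of five atoms, O2, C6, C9, C1 and N3, and one dimethylsilyl group, whose silicon atom is Si8. On the left-hand side of each reaction, the silyl group stands on the oxygen end of the chain, and the nitrogen end carries a ring; the double bonds are C6-C9 and C1-N3. On the right-hand side, the silyl group stands on N3, which has three single bonds, and O2 is the terminal atom of a carbonyl group at C6. The right-hand side has the new bond N3-Si8, and O2-Si8 is lost. C1-C9 rises to a double bond, and so does C6-O2. N3-C1 drops to a single bond, and so does C9-C6. The one group that is changed is the ring: a 4-pyridyl group in the 4-pyridyl member, a phenyl group in the phenyl member. On both sides of each reaction it sits on N3, an atom whose bonds change, and is attached through a ring carbon. Opposite that carbon, the 4-pyridyl group has its ring nitrogen, and the phenyl group has a ring carbon.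

Right-hand side less left-hand side, taken between the reactant and the product, each at its lowest located minimum: that is either member's reaction energy; in the solvent model no structure is relaxed again: reactants and products stand as optimised in the gas phase; lower means further towards the negative; at 1.0 kcal/mol or less apart, two reaction energies are too close to call; only the medium changes; the reaction energies stay electronic and at B3LYP-D3(BJ)/def2-SVP. The reaction energies in the gas phase are 2.7 kcal/mol (the 4-pyridyl member) and 1.7 kcal/mol (the phenyl member); neither is named as the lower, since 1.0 kcal/mol is too close to call. In a conductor-like polarizable continuum model of acetonitrile, 1.9 kcal/mol is computed as the reaction energy of the 4-pyridyl member, 0.6 kcal/mol as that of the phenyl member; the difference comes to 1.3 kcal/mol, and the lower value belongs to the phenyl member. On paper, the phenyl member's reaction forwards and the 4-pyridyl member's backwards add up to an exchange, whose energy is the phenyl member's reaction energy less the 4-pyridyl member's. The 4-pyridyl member's reaction energy shifts by -0.8 kcal/mol between the gas phase and the conductor-like model of acetonitrile; the phenyl member's shifts by -1.1 kcal/mol: the difference goes from -1.0 kcal/mol to -1.3 kcal/mol, a change of 0.3 kcal/mol. The count for this class covers 32 pairs built from 35 reactions: one reaction energy shifts by 1.1 kcal/mol and a pair's difference by 0.7 kcal/mol (median sizes); in eight pairs out of ten the difference changes by 1.5 kcal/mol at most; of 20 pairs with a lower member in the gas phase, that member is still the lower in the conductor-like model of acetonitrile in 17, the other one in none, and the call is too close in 3; this pair was itself counted. On a further pair from this class, estimate the difference in the conductor-like model of acetonitrile by the one in the gas phase; eight times out of ten the two lie within 1.5 kcal/mol; in 17 of the 20 ranked pairs the lower member stays the same; single reaction energies are shifted more, but less than twice as much: 1.1 kcal/mol against 0.7 kcal/mol in the median; the counts compare one setting with the other and give no verdict on the continuum model. For this pair the rule is off by 0.3 kcal/mol, a miss within the 1.5 kcal/mol that covers eight pairs in ten; the call is too close in the gas phase; in the conductor-like model of acetonitrile the lower reaction energy belongs to the phenyl member.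

How often such an estimate holds was counted on some computed cases of the class; for further cases it may hold less often.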